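How high is the barrier for this step? I turn to the drawing: `[CoH:4]<-1(<-[CH:2](Cn2/c(scc2C)=N/N=C/c2sc(cc2)[N+](=O)[O-])=[CH2:3]1)(<-[C-:5]#[O+])(<-[P:6](C)(C)C)<-[C-]#[O+]>>[Co:4](<-[P:6](C)(C)C)(<-[C-:5]#[O+])(<-[C-]#[O+])[CH2:3][CH2:2]Cn1c(C)cs/c1=N\N=C\c1ccc(s1)[N+]([O-])=O`. An arrow shows a ligand atom that lends electrons to the metal, and neighbouring carbons with arrows are held side-on as one unit. I read a hydride, H4, on Co4, and the alkene C2-C3 held side-on beside it. C2 carries an arm with a methyl-bearing thiazoline ring, and the arm ends in a nitrothiophene. The ligands on Co4 at the start include trimethylphosphine and two carbon monoxide ligands. The drawing shows an insertion of an alkene into a cobalt-hydrogen bond that gives the linear alkyl. C2-H4 forms while Co4-H4 and Co4-C2 turn into an agostic contact. The drawing omits it, but at the end H4 and C2 are still held by Co4, an agostic contact. At the start P6 stands beside H4 on Co4, and at the end it still stands beside H4. OrbMol v2 (a neural network potential) supplied energies and coordinates; OrbMol v2 was fitted to ωB97M-V/def2-TZVPD, and a small network taught at that level on like steps corrected energies and geometries alike. All three points were computed as singlets. One arrangement of the ligands was computed. No other reactive group of the molecule was examined.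

The forecaster was given the drawing, the kind of step, the method and a note on the starting form, but no number. The forecaster read a saturated metal hydride and judged that the strong acceptor carbon monoxides kept the metal-hydrogen bond fairly covalent, left back-donation modest, and made the alkene weakly held and easy to turn. It reasoned that the turn still carried a cost, as the alkene had to give up its best back-bonding orientation before C2 could reach H4. It judged that the phosphine made the hydride somewhat more mobile by pushing electron density onto the metal, yet crowded the turning alkene, while the heterocyclic arm on C2 mainly added drag. It expected a modest overall barrier that included the rotation. For the electron-short alkyl product, it reasoned that the new carbon-hydrogen and firm metal-carbon bonds offset the lost alkene hold and hydride bond, and it expected a lingering agostic contact to leave the step slightly uphill. It expected a tight hydride shift at the saddle point, with Co4-H4 stretched only slightly and the distance from C2 to H4 still long, as it judged the transfer early to midway.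

Now the calculation. Gas-phase electronic energy is meant, measured from the first minimum. I find a climb of 11.7 kcal/mol to the saddle point. A single initial conformer lies behind the barrier. For the barrier the forecast came to 11.5 kcal/mol, 0.2 kcal/mol too low. Zero-point energy is left out of the electronic energies, and a hydrogen moves in this step. Counted from the start, the final form is 1.9 kcal/mol higher. That leaves an activation barrier of 9.8 kcal/mol for the way back. For the end minus the start the forecast was 2.5 kcal/mol, 0.6 kcal/mol too high.

Next I look at the transition state. The alkene starts turned across the bond from Co4 to H4 and has not fully lined up at the saddle point. I take the hydrogen first. Co4-H4 is 1.47 Å at the outset, 1.49 Å at the top and 1.74 Å at the finish. The guess of 1.53 Å for Co4-H4 in the transition structure turned out 0.04 Å too long. C2-H4 goes from 1.66 Å at the top to 1.17 Å at the finish. For C2-H4 at the saddle point the forecast was 1.70 Å, 0.04 Å too long. The angle Co4-H4-C2 is 83° at the top. Then I take the carbons. Co4-C2 is 2.05 Å at the outset, 2.10 Å at the top and 2.21 Å at the finish. At the top Co4-C3 is 2.05 Å, at the finish 1.95 Å. At the top C2-C3 measures 1.41 Å; it is 1.39 Å at the outset and 1.50 Å at the finish. Last come the other ligands. Co4-P6 is 2.16 Å at the outset, 2.22 Å at the top and 2.22 Å at the finish. Co4-C5 is 1.80 Å at the outset, 1.76 Å at the top and 1.75 Å at the finish. The calculation did not choose which carbon ends on cobalt; the drawing set it.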